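`Nc1ncnc2c1ncn2-c1ccc([C:5](C2CC2)=[O:1])cc1.[RuH:6]1<-2<-3<-4<-5<-6(<-[cH]7[cH]6[cH]5[cH]4[cH]3[cH]27)<-[NH2:3]CC[N]1S(C)(=O)=O`

Start with what stays put on both sides of the step: the cyclopropyl group and the adenine-bearing aryl group on C5, and the ring ligand and the sulfonylated chelate on Ru6. Here is the step: `Nc1ncnc2c1ncn2-c1ccc([C:5](C2CC2)=[O:1])cc1.[RuH:6]1<-2<-3<-4<-5<-6(<-[cH]7[cH]6[cH]5[cH]4[cH]3[cH]27)<-[NH2:3]CC[N]1S(C)(=O)=O>>Nc1ncnc2c1ncn2-c1ccc([C@H:5](C2CC2)[OH:1])cc1.[Ru:6]<-1<-2<-3<-4<-56(<-[cH]7[cH]5[cH]4[cH]1[cH]3[cH]72)[N](CC[NH:3]6)S(=O)(=O)C`. Ru6 carries the hydride H6 and the amine nitrogen N3, and N3 carries the proton H3, while C5 is the carbonyl carbon bonded to O1. The step is the reduction of a carbonyl group by a ruthenium hydride and the amine bound beside it. As the drawing has it, C5-H6 and O1-H3 form, and Ru6-H6 and N3-H3 break. The geometries and energies were obtained with a neural network potential, OrbMol v2. In the starting complex Ru6 carries benzene and a mesylated ethylenediamine. At the start and at the end the two drawn molecules form one complex. In the arrangement computed, the aromatic ring on C5 faces the ring ligand of Ru6.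

The forecaster was given the structures, the type of step, the method and a remark on the start, and no number. The forecaster expected the hydride and the amine proton to arrive in one asynchronous step outside the inner sphere of the metal, with H6 moving from Ru6 to C5 ahead of H3 moving from N3 to O1. It reasoned that a hydrogen bond from N3-H3 to O1 already held the partners together in the reactant form, which pointed to a small barrier. It judged that the mesyl group drew electron density from the metal, weakening H6 as a donor but making H3 more acidic, for a slight net rise in the barrier. It also reasoned that the cyclopropyl group donated into the carbonyl and made C5 less electrophilic, that the purinyl aryl group offset a little of this, and that an attractive contact between the aromatic ring on C5 and the benzene ligand should stabilise the saddle point a bit. It expected the product, an electron-poor unsaturated metal amide held to the alcohol by a hydrogen bond, to end slightly uphill despite help from the sulfonyl nitrogen and the amide lone pair, since the carbonyl conjugation and the metal hydride were lost. From all this the forecaster inferred a fairly central saddle point, with C5-H6 still well stretched and Ru6-H6 only modestly elongated.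

Now the calculation, geometry first. The hydride still bridges metal and carbon at the saddle point, nearer to carbon, while the proton is on the move. C5-H6 is 1.21 Å in the transition state, and at the saddle point Ru6-H6 comes to 1.95 Å. O1-H3 is 1.34 Å in the transition state, and at the transition state N3-H3 comes to 1.17 Å. The angle Ru6-H6-C5 is 146° in the transition state, and at the saddle point the angle N3-H3-O1 comes to 167°. At the saddle point O1-C5 stands at 1.33 Å, and Ru6-N3 is 2.09 Å in the transition state. Bond lengths at the start and the end are left out, as too few were checked. The guess for C5-H6 in the transition structure, 1.50 Å, was 0.29 Å too long, and the guess for Ru6-H6 at the transition state, 1.73 Å, was 0.22 Å too short. A stop on the way, at an ion pair in which only the hydride has moved, is not ruled out by this method, and it would mean a second saddle point.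

Then the energies. OrbMol v2 imitates ωB97M-V/def2-TZVPD; a small network taught at that level on like steps corrected its electronic energies. Zero-point energy is missing from the electronic energies, while a hydrogen moves in this step. The scale is gas-phase electronic energy, from the first minimum. The calculation returns an activation barrier of 19.9 kcal/mol. One arrangement and conformer of the partners was followed, and a lower one is not ruled out. The forecast of 8.0 kcal/mol for the barrier came out 11.9 kcal/mol too low. The second minimum sits 7.2 kcal/mol above the first, leaving an activation barrier of 12.7 kcal/mol for the way back. The guess for the end minus the start, 3.0 kcal/mol, proved 4.2 kcal/mol too low. The other steps of the cycle were left out.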